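`CC(=O)[N-:4][N+:2](C)=[CH2:3].CC(=O)[C:7]#[CH:6]`

An acetyl group sits on N4 of `CC(=O)[N-:4][N+:2](C)=[CH2:3]`, the nitrogen that bears the formal negative charge. The adjacent nitrogen, N2, bears the formal positive charge, a methyl group and a double bond to the methylene carbon C3. The alkyne `CC(=O)[C:7]#[CH:6]` has a carbon-carbon triple bond between C7 and C6: C7 bears an acetyl group and C6 a hydrogen. The reaction as drawn is `CC(=O)[N-:4][N+:2](C)=[CH2:3].CC(=O)[C:7]#[CH:6]>>CC(=O)[N:4]1[N:2](C)[CH2:3][C:7](C(C)=O)=[CH:6]1`. The step drawn here, read from left to right, is a 1,3-dipolar cycloaddition of an azomethine imine to an alkyne. Two bonds form. C3-C7 joins the methylene carbon to the acetyl-bearing end of the triple bond, and N4-C6 joins the acetylated nitrogen to the hydrogen-bearing end. C3-N2 drops to a single bond, and C7-C6 is a double bond in the product `CC(=O)[N:4]1[N:2](C)[CH2:3][C:7](C(C)=O)=[CH:6]1`. This product has a five-membered ring of N4, N2, C3, C7 and C6. Both nitrogens in it are drawn neutral. All barriers rest on electronic energies from B3LYP-D3(BJ)/def2-SVP; nothing was optimised in a solvent model: the gas-phase geometries are kept, and the energy in such a model is computed on them as they are; the zero of every barrier is the separated molecules. This step has a barrier of 3.9 kcal/mol in a conductor-like polarizable continuum model of acetonitrile and one of 3.2 kcal/mol in the SMD (solvation model based on density) continuum model of acetonitrile: a change of -0.7 kcal/mol. Taking the 207 counted steps of the class together, a median shift of -0.7 kcal/mol is found, and a span of -1.3 kcal/mol to -0.3 kcal/mol for eight of ten; this step is one of the counted; it lies within that span. When a further step of the class is taken up, to get the barrier in the SMD model of acetonitrile, take 0.7 kcal/mol off the one in the conductor-like model of acetonitrile; the margin on that is 0.6 kcal/mol, the farthest that the span runs from its median; the margin takes up the spread of the shift: how near a continuum model comes to a real solvent is another matter; more than half of the median shift is margin here (0.6 kcal/mol of 0.7 kcal/mol): the direction carries to a further step, the size much less so. For the step at hand, 3.9 kcal/mol less 0.7 kcal/mol gives 3.2 kcal/mol, the very value computed in the SMD model of acetonitrile, to the tenth; without the 0.7 kcal/mol of the rule the gap is 0.7 kcal/mol.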